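In the reaction `CC(=O)[N-:3]/[N+:2](C)=[N:1]/C.COC(=O)C[C:8]#[CH:7]>>COC(=O)C[C:8]1=[CH:7][N:3](C(C)=O)[N:2](C)[N:1]1C`, an acetyl group sits on N3, which carries a formal negative charge; a methyl group sits on N2, which carries a formal positive charge; and a further methyl group sits on N1. These three nitrogens form an open chain, with a single bond from N3 to N2 and a double bond from N2 to N1. The second molecule is a methyl ester whose carbon chain ends in a triple bond between C8 and C7. C7 stands at the end of that chain and bears one hydrogen. C8 bears a methylene group, which links it to the ester carbonyl. The two ends of the nitrogen chain add across the triple bond: N1-C8 forms, and N3-C7 forms. N1-N2 drops to a single bond, and C8-C7 is a double bond in the product. The product holds a new five-membered ring of three adjacent nitrogens and two doubly bonded carbons, and it carries no formal charges. N1 now bears C8 beside its methyl group, and N3 bears C7 beside its acetyl group.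

This reaction's class has a card (a summary in numbers, counted over reactions of one class), which rests on 46 reactions of our own computing; each is, as drawn, a 1,3-dipolar cycloaddition of an azimine to an alkyne; these reactions all pair an azimine that bears methyl groups on its middle nitrogen and one end nitrogen and a group on the other, with a terminal alkyne; where a reaction has more than one path, the card counts the one that bonds the substituted carbon of the alkyne to the methyl-bearing end nitrogen of the dipole; each holds 15 to 19 non-hydrogen atoms in all. The setting: electronic energy, ωB97M-V/def2-TZVP//B3LYP-D3(BJ)/def2-SVP, the gas phase; a barrier is measured from the separated molecules. With 13.3 kcal/mol as their median, eight of ten of the card's barriers fall between 10.8 kcal/mol and 17.9 kcal/mol. The card checks itself: one member is left out and estimated by the median of the rest, and so each in turn; the mean miss is 2.4 kcal/mol, and for 48% of the members the estimate comes within two kcal/mol. For this reaction the estimate, the median of the other members, is 13.3 kcal/mol. The calculation on this reaction itself puts the barrier at 12.4 kcal/mol. Held against the range that eight in ten of the card's barriers fill, this barrier lies inside it. By 0.9 kcal/mol the estimate is too high: a miss smaller than the card's mean error, 2.4 kcal/mol. At the saddle point, for N1-C8 eight of ten of the card's reactions have 2.08 Å to 2.27 Å, the card estimates 2.13 Å, and the calculation gives 2.25 Å; for N3-C7 eight of ten of the card's reactions have 2.05 Å to 2.25 Å, the card estimates 2.16 Å, and the calculation gives 2.06 Å. To within 0.03 Å the estimate makes the two forming bonds equally long, whereas the calculation has N1-C8 as the longer.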